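How high is the barrier for this reaction, and how far does it differ from one calculation to the next?

Let us begin with the drawing: `Fc1cccc([C@H:2]2[CH:8]=[CH:7][CH2:5]2)c1>>Fc1cccc(/[CH:2]=[CH:8]\[CH:7]=[CH2:5])c1`. The reactant has a four-membered ring made of C2, C8, C7 and C5. C2 bears one hydrogen and the aryl ring, whose fluorine stands meta to the point of attachment. C8 and C7 bear one hydrogen each and share the ring's double bond. C5 is a methylene carbon with two hydrogens and no substituent. The fluorophenyl group is therefore the one substituent on the ring, and it stands directly on C2, which is an end of the single bond C2-C5 and a neighbour of the double bond through C8. C2 is also drawn as a stereocentre.

Now read across the arrow. The ring is gone, and the carbons form an open chain in the order C2, C8, C7, C5, with the aryl ring still on C2 and a methylene end at C5. C2-C5 breaks. C2-C8 rises to a double bond, C7-C5 rises to a double bond, and C8-C7 drops to a single bond. The reactant ring has one double bond, the product chain has two, and no atom arrives or leaves. In the drawn diene, the aryl ring and the C7 vinyl group stand cis across C2-C8, and the stereocentre at C2 is gone. The aryl ring appears unchanged on both sides, with its fluorine in place.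

So how high is the pass between these two structures?

Each number in a solvent rests on single points at the gas-phase geometries, in electronic energy at B3LYP-D3(BJ)/def2-SVP, and is set against the gas phase; the barrier is counted from the minimum at the reactant end of the path; up to 0.5 kcal/mol counts as about the same. The calculation finds a barrier of 35.4 kcal/mol in the gas phase. In acetonitrile the conductor-like model lowers the barrier by 0.3 kcal/mol and SMD raises it by 0.3 kcal/mol: both count as about the same as in the gas phase. In toluene the conductor-like model lowers the barrier by 0.1 kcal/mol and SMD raises it by 0.5 kcal/mol: both count as about the same as in the gas phase. In the conductor-like model the barrier comes out about the same in acetonitrile and in toluene: 0.2 kcal/mol apart. The charges are IAO charges. The labelled atoms are C2, C5, C7 and C8, the ring carbons of the reactant as drawn: C2-C5 breaks, C2-C8 and C7-C5 rise to double bonds, and C8-C7 drops to a single bond. At the transition state the labelled atoms bear about as much charge, signs aside, as at the reactant end of the path. In every 100 steps computed alike whose labelled atoms bear about as much charge, signs aside, at the transition state, acetonitrile in the conductor-like model lowers the barrier in 55, raises it in 12 and leaves it about the same in 33: this step belongs to the 33 with about the same barrier; in SMD acetonitrile leaves this step's barrier about the same.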